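`FC(F)(F)[C:4]#[CH:7].Cl[B:5](c1ccccc1)[Cl:6]`

Let us take this slowly, at the board. Three bonds have to change: C4-B5 has to form, C7-Cl6 has to form, and B5-Cl6 has to break. We write the reaction as drawn: `FC(F)(F)[C:4]#[CH:7].Cl[B:5](c1ccccc1)[Cl:6]>>FC(F)(F)/[C:4](=[CH:7]/[Cl:6])[B:5](Cl)c1ccccc1`. As drawn, from left to right, this step is a haloboration of an alkyne, boron and the halogen adding to one side over four centres.

Now the partners. In `[CH:7]#[C:4]C(F)(F)F` the triple bond joins C4, which carries the trifluoromethyl group, to C7, which carries the hydrogen. In `Cl[B:5]([Cl:6])c1ccccc1` the boron atom B5 holds a phenyl ring and two chlorines, and one of these chlorines is Cl6. On the right of the arrow, C4 and C7 are joined by a double bond. The boron atom now stands on the carbon that carries the trifluoromethyl group, and the chlorine Cl6 stands on the carbon that carries the hydrogen. So Cl6 changes partner, from B5 to C7. B5 has three neighbours on both sides of the arrow: two chlorines and the phenyl ring on the left, and C4, a chlorine and the phenyl ring on the right. The phenyl ring and the trifluoromethyl group are drawn alike on both sides.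

Two conventions go on the board now. The level is B3LYP-D3(BJ)/def2-SVP in the gas phase, the energies are given in electronic energy and a barrier is counted from the complex of the two partners, unless something else is named. Further, the charges are IAO charges and the bond orders are of Wiberg's kind, in the IAO basis.

Where on the way does the transition state stand? The transition state is reached at 34% of the stretch of the path in which the bonds change. What do C4-B5, C7-Cl6 and B5-Cl6 look like at that place? Once 34% of the stretch of the path in which the bonds change lies behind, the electronic energy at B3LYP-D3(BJ)/def2-SVP in the gas phase has come to 25.7 kcal/mol above the complex of the two partners; C4-B5 measures 1.76 Å (bond order 0.57), C7-Cl6 measures 2.45 Å (0.24), B5-Cl6 measures 1.95 Å (0.80). Of the two new bonds, which has come further at the transition state? C4-B5 is further along than C7-Cl6 at the transition state. And how does the breaking bond B5-Cl6 compare with C4-B5 there? At the transition state, B5-Cl6 is less advanced than C4-B5. How far have all three come on average? At the transition state the three forming and breaking bonds stand, on average, at 39% of their change in bond order; under 40% counts as early and over 60% as late, so it is early; the per cent of the stretch measures something else, the place on the way.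

How high is the climb to this saddle point? The calculation gives a barrier that comes to 25.7 kcal/mol above the complex of the two partners, in electronic energy at B3LYP-D3(BJ)/def2-SVP in the gas phase. Beside it stands a barrier that comes to 27.9 kcal/mol above the complex of the two partners, in electronic energy at ωB97M-V/def2-TZVP//B3LYP-D3(BJ)/def2-SVP in the gas phase.

Do the two bonds at Cl6 change one after the other, or together? Along the path C7-Cl6 and B5-Cl6 change together. Along the path the bonds change in one stage. And where on the way does each of the three bonds pass the middle of its change? C4-B5 has made half of its change by 28% of the stretch of the path in which the bonds change; C7-Cl6 has made half of its change by 45% of that stretch; B5-Cl6 has made half of its change by 50% of that stretch.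

Now we look once more at C4-B5, C7-Cl6 and B5-Cl6. Once 99% of the stretch of the path in which the bonds change lies behind, the electronic energy at B3LYP-D3(BJ)/def2-SVP in the gas phase has come to 5.1 kcal/mol below the complex of the two partners; C4-B5 measures 1.57 Å (bond order 0.91), C7-Cl6 measures 1.78 Å (1.01), B5-Cl6 measures 2.68 Å (0.12). The point at 99% of that stretch is not the path's end: its energy stands 13.0 kcal/mol above the minimum at the product end of the path. The optimised minima give a reaction energy of -18.1 kcal/mol between the minima at the two ends of the path, in electronic energy at B3LYP-D3(BJ)/def2-SVP in the gas phase.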